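`C[C@@:4](C1OCCO1)([CH2:9][CH:6]=[CH2:3])[CH:1]=[CH2:2]>>C/[C:4](C1OCCO1)=[CH:1]\[CH2:2][CH2:3][CH:6]=[CH2:9]`

`C[C@:4](C(F)(F)C(F)(F)F)([CH2:9][CH:6]=[CH2:3])[CH:1]=[CH2:2]>>C/[C:4](C(F)(F)C(F)(F)F)=[CH:1]\[CH2:2][CH2:3][CH:6]=[CH2:9]`

Each of the two reactions drawn here, read from left to right, is a Cope rearrangement.

One group on C4 is the single change between the 1,3-dioxolan-2-yl member and the pentafluoroethyl member. In the 1,3-dioxolan-2-yl member that group is a five-membered ring with two oxygens, joined to C4 through the ring carbon that stands between them. In the pentafluoroethyl member it is a two-carbon chain carrying five fluorines, joined to C4 through the carbon with two fluorines. Everything else is shared. Each starting material is a diene built on the quaternary carbon C4, which also holds a methyl group, a vinyl group (C1 and C2) and an allyl group (C9, C6 and C3). The six atoms that react run C2, C1, C4, C9, C6, C3. In both reactions C3-C2 forms and C9-C4 breaks. C4-C1 rises to a double bond, C6-C9 rises to a double bond, and C1-C2 and C3-C6 each drop to a single bond. The changed group stands directly on C4, one of the two atoms of the bond that breaks. Each product is an open-chain diene again: C4 carries the methyl and the changed group and is double-bonded to C1, and C2 and C3 link that double bond to a terminal alkene, C6 and C9.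

Electronic energy and the gas phase hold for every barrier here; each structure is the one optimised at B3LYP-D3(BJ)/def2-SVP, whatever the level of its energy; which barrier is the lower is said only for gaps over 1.0 kcal/mol; either member's barrier starts from the reactant at its lowest located minimum.

At B3LYP-D3(BJ)/def2-SVP the calculation gives 32.1 kcal/mol for the 1,3-dioxolan-2-yl member and 27.7 kcal/mol for the pentafluoroethyl member: the pentafluoroethyl member has the lower one, by 4.4 kcal/mol.

The 1,3-dioxolan-2-yl member comes to a barrier of 38.9 kcal/mol at ωB97M-V/def2-TZVP, the pentafluoroethyl member to one of 34.7 kcal/mol: the pentafluoroethyl member has the lower one, by 4.2 kcal/mol.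

With the change of level the 1,3-dioxolan-2-yl member's barrier moves by +6.8 kcal/mol and the pentafluoroethyl member's by +7.0 kcal/mol; the gap between the two, counted as the pentafluoroethyl member's barrier less the 1,3-dioxolan-2-yl member's, changes from -4.4 kcal/mol to -4.2 kcal/mol, by 0.2 kcal/mol.

Across 249 counted pairs of 192 reactions in this class, the sizes of the moves have these medians: 7.7 kcal/mol for a barrier, 0.7 kcal/mol for a gap; for eight of ten gaps the move is 1.4 kcal/mol or less; 150 of the pairs have a gap that is called at B3LYP-D3(BJ)/def2-SVP: at ωB97M-V/def2-TZVP the order is kept in 126 of these, turned round in none and too close to call in 24; this pair is one of those counted.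

Should a further pair of this class come up, the gap at B3LYP-D3(BJ)/def2-SVP carries over to ωB97M-V/def2-TZVP as it is, within 1.4 kcal/mol in eight cases of ten; against a gap's 0.7 kcal/mol, a barrier's own median move is 7.7 kcal/mol: twice as much or more; the 1.4 kcal/mol comes from the spread of the gaps' moves and holds nothing of the error of either level.

Here the gap moves by 0.2 kcal/mol and so lies within the 1.4 kcal/mol that eight of ten keep; the pair's order holds: the pentafluoroethyl member has the lower barrier at B3LYP-D3(BJ)/def2-SVP and at ωB97M-V/def2-TZVP.

How often such an estimate holds was counted on some computed cases of the class; for further cases it may hold less often.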